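Take the drawing first, and only the drawing: `COc1ccc([N:2]2[CH2:5][C:7]2(C#N)C#N)cc1>>COc1ccc([N+:2](=[CH2:5])[C-:7](C#N)C#N)cc1`. What sits on the reacting atoms? N2 carries a phenyl ring with a methoxy group on the ring carbon opposite the nitrogen. C5 is a methylene carbon with two hydrogens. C7 bears two cyano groups and no hydrogen. The reactant holds a three-membered ring of one nitrogen and two carbons. Which bonds have to change? C7-C5 breaks, and N2-C5 gains double-bond character. The nitrogen keeps its bond to the carbon with the two cyano groups, and the product is an open chain running from the methylene end through the nitrogen to that carbon. The product has a formal positive charge on N2 and a formal negative charge on C7. As drawn, from left to right, this step is a ring opening of an aziridine to an azomethine ylide.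

None of this says what the step costs. That takes a calculation, and a calculation takes a level. The saddle point and the minima on both sides were optimised at B3LYP-D3(BJ)/def2-SVP, and each other level named below is a single point on those geometries. Three things remain open. How high is the barrier at the level of those geometries? What does each other level do to that number? And on which side of zero does the reaction energy stand, level by level?

What follows is electronic energy at B3LYP-D3(BJ)/def2-SVP in the gas phase wherever nothing else is named, with each barrier counted from the reactant at its lowest located minimum. Take the shifts first, one change of name at a time. What does the dispersion term contribute to the barrier? At B3LYP-D3(BJ)/def2-SVP, in electronic energy, the D3(BJ) dispersion term moves the barrier, counted from the reactant at its lowest located minimum, by 0.5 kcal/mol, which counts as about the same. What happens when only the basis set is exchanged, in B3LYP-D3(BJ)/6-31G(d)? Set against B3LYP-D3(BJ)/def2-SVP, B3LYP-D3(BJ)/6-31G(d)//B3LYP-D3(BJ)/def2-SVP raises the barrier, counted from the reactant at its lowest located minimum, by 1.6 kcal/mol, both in electronic energy in the gas phase. And when the basis set stays and the functional is exchanged, in PBE0-D3(BJ)/def2-SVP? Set against B3LYP-D3(BJ)/def2-SVP, PBE0-D3(BJ)/def2-SVP//B3LYP-D3(BJ)/def2-SVP raises the barrier, counted from the reactant at its lowest located minimum, by 3.4 kcal/mol, both in electronic energy in the gas phase. The remaining level, ωB97X-D/def2-TZVP, exchanges functional and basis set at once. What does that do? Set against B3LYP-D3(BJ)/def2-SVP, ωB97X-D/def2-TZVP//B3LYP-D3(BJ)/def2-SVP raises the barrier, counted from the reactant at its lowest located minimum, by 6.3 kcal/mol, both in electronic energy in the gas phase.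

A shift is a difference; the heights themselves still have to be stated, in the same order of levels. On the geometries optimised at B3LYP-D3(BJ)/def2-SVP, the saddle point's and those of the minima on both sides, the barrier in electronic energy above the reactant at its lowest located minimum in the gas phase comes to 23.8 kcal/mol at B3LYP-D3(BJ)/def2-SVP, 23.3 kcal/mol at B3LYP/def2-SVP, 25.3 kcal/mol at B3LYP-D3(BJ)/6-31G(d), 27.2 kcal/mol at PBE0-D3(BJ)/def2-SVP and 30.1 kcal/mol at ωB97X-D/def2-TZVP.

That leaves the two relaxed ends of the step, the ring and the open form. How do they stand against each other? The energy balance of the step opens with a -3.2 kcal/mol reaction energy in electronic energy between the separate, relaxed molecules of the two sides at B3LYP-D3(BJ)/def2-SVP in the gas phase. Next stands a -2.3 kcal/mol reaction energy in electronic energy between the separate, relaxed molecules of the two sides at B3LYP/def2-SVP//B3LYP-D3(BJ)/def2-SVP in the gas phase, and then comes a -1.7 kcal/mol reaction energy in electronic energy between the separate, relaxed molecules of the two sides at B3LYP-D3(BJ)/6-31G(d)//B3LYP-D3(BJ)/def2-SVP in the gas phase. With the functional exchanged, the figure is a 1.7 kcal/mol reaction energy in electronic energy between the separate, relaxed molecules of the two sides at PBE0-D3(BJ)/def2-SVP//B3LYP-D3(BJ)/def2-SVP in the gas phase. The series closes with a 3.4 kcal/mol reaction energy in electronic energy between the separate, relaxed molecules of the two sides at ωB97X-D/def2-TZVP//B3LYP-D3(BJ)/def2-SVP in the gas phase.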